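Notes to self on the ring contraction `O[C:6]1=C[C:7](O)=[C:2](O)[C:3]1=[O:9]>>O[C:6]1=C[C:7]1(O)[C:2](O)=[C:3]=[O:9]`. Start with what the drawing shows. The reactant `[O:9]=[C:3]1[C:6](O)=C[C:7](O)=[C:2]1O` is a five-membered ring. C3 is the carbonyl carbon and carries O9. Its ring neighbours are C2 and C6, and each of these bears a hydroxy group. C7 sits beyond C2 and bears the third hydroxy group. An unlabelled ring carbon with one hydrogen links C7 and C6. In the product `[O:9]=[C:3]=[C:2](O)[C:7]1(O)C=[C:6]1O`, C6, that methine carbon and C7 make a three-membered ring, and C2, C3 and O9 hang off C7 as a chain. So C3-C6 breaks and C7-C6 forms. C2-C3 rises to a double bond, and C2-C7 drops to a single bond. The reacting atoms C6, C3, C2 and C7 form a ring of four atoms at the transition state.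

What would one say from the structures alone? The forecaster pictured C6 bridging C3 and C7 on its way across. It reasoned that a conjugated ring is traded for a small ring plus a cumulated chain, so the step should be strongly endothermic. The transition state was therefore expected to be late. The forecaster thought that the hydroxy groups and O9 would only moderate a barrier that should be intrinsically very large. The forecaster argued that the ring bond must be largely broken before ring closure could give anything back, so C3-C6 was expected to change before C7-C6. The two changes were still expected to be coupled in one motion, and the path should then run in one stage.

Conventions, so I can read this later: energies are given in electronic energy at B3LYP-D3(BJ)/def2-SVP in the gas phase, unless something else is named, and a barrier is counted from the minimum at the reactant end of the path. Also, bond orders are Wiberg bond orders in the IAO basis and charges are IAO charges.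

Now walk the path from the reactant end. The thing to watch at each stop is the pair of distances from C6, one to C3 and one to C7, along with the energy. A stop on the way up: 24% into the stretch of the path in which the bonds change, the electronic energy at B3LYP-D3(BJ)/def2-SVP in the gas phase stands at 46.7 kcal/mol above the minimum at the reactant end of the path; C7-C6 is 2.03 Å long (bond order 0.12), C3-C6 is 1.72 Å long (0.78). Next I want the same two contacts of C6 close to the top of the profile. There, 74% into that stretch the energy stands at 79.6 kcal/mol; C7-C6 is 1.72 Å long (bond order 0.61), C3-C6 is 2.30 Å long (0.17).

Where is the top itself? The transition state comes at 73% of the stretch of the path in which the bonds change. On that placement, the blind forecast that the transition state would be late holds: judged by how far the bond changes have come, the transition state is late. For the midpoints of the two bonds I note that C3-C6 reaches half of its change at 53% of the stretch of the path in which the bonds change, and that C7-C6 reaches half of its change at 65% of that stretch. Now the sequence. The blind forecast that C3-C6 would change before C7-C6 along the path has the numbers leaning in its favour: they put C3-C6 ahead, though not by enough on every measure for a firm call. The forecast that the path would run in one stage holds: the path has a single stage.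

How high is the climb? The path's own profile tops out as a 79.7 kcal/mol barrier in electronic energy above the minimum at the reactant end of the path at B3LYP-D3(BJ)/def2-SVP in the gas phase. A single-point check on the same geometries comes out as a 78.0 kcal/mol barrier in electronic energy above the minimum at the reactant end of the path at ωB97M-V/def2-TZVP//B3LYP-D3(BJ)/def2-SVP in the gas phase. As for the height, the blind forecast of 52.0 kcal/mol for the barrier in electronic energy above the minimum at the reactant end of the path at B3LYP-D3(BJ)/def2-SVP in the gas phase was 27.7 kcal/mol too low.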